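Start at the reactant end of the path, before any bond has started to change. The labelled reaction: `c1cncc([C:5]([CH:10]=[C:1]=[O:4])=[O:3])c1.[CH:6]#[CH:7]>>c1cncc(-[c:5]2[cH:10][c:1](=[O:4])[cH:7][cH:6][o:3]2)c1`. The step drawn here, read from left to right, is a [4+2] cycloaddition of an alpha-oxoketene with an alkyne to a 4H-pyran-4-one.

Notes to self, reading the ketene partner along its chain: `c1cncc([C:5]([CH:10]=[C:1]=[O:4])=[O:3])c1`. O3 is double-bonded to C5. C5 is joined by a single bond to C10, C10 is double-bonded to C1, and C1 is double-bonded to O4. The stretch O3, C5, C10, C1 is the one that takes up the alkyne, with O3 and C1 as its two ends. The other partner is plain acetylene, `[CH:6]#[CH:7]`: C6 and C7 share a triple bond, and each carries one hydrogen and nothing else.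

What sits on the reacting atoms, as drawn. C5 carries a pyridine ring, joined through a ring carbon that is separated from the ring nitrogen by one further ring carbon. That ring is the only substituent in the whole step. C10 carries one hydrogen. C1 has no hydrogen: its neighbours are C10 and O4. O3 is a carbonyl oxygen with C5 as its one neighbour.

Now the bonds. Two bonds form, O3-C6 and C1-C7, one at each end of the alkyne. No bond breaks outright. Once both new bonds stand, a ring closes through O3, C5, C10, C1, C7 and C6, and the product ring has six atoms: `O=c1ccoc(-c2cccnc2)c1`.

The drawn bonds inside that ring get reshuffled. O3-C5 drops to a single bond, and O3 ends up as the ring oxygen between C5 and C6. C5-C10 rises to a double bond. C10-C1 drops to a single bond. The triple bond C6-C7 ends as a double bond of the ring. O4-C1 is drawn as a double bond at both ends of the step, so the drawing says nothing of a change there.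

In the product, O4 is the carbonyl oxygen on C1, straight across the ring from O3. The pyridine ring stays on C5, right beside O3, and C6, C7 and C10 each still hold their one hydrogen.

At B3LYP-D3(BJ)/def2-SVP in the gas phase: electronic energies, counted from the complex of the two partners; a bond's progress is the share made of its change in Wiberg bond order between the path's two ends. 20.0 kcal/mol is the barrier, -58.6 kcal/mol the reaction energy. At the saddle point O3-C6 measures 2.18 Å (bond order 0.19) and C1-C7 measures 2.08 Å (bond order 0.33). The 102 steps of its class, computed alike, have a median of 24% for how far the two forming bonds have come at the saddle point, and eight of ten lie between 15% and 27%; here it is 24% on the mean: this step lies inside that span. Halved at the median of their reaction energies, -58.8 kcal/mol, these steps show a median of 21% at the saddle points of the more downhill half and of 26% in the other half: in this class the bonds have come less far at the saddle points of the more downhill steps; this step is of the less downhill half. Beside two other classes computed alike, from the most downhill on, each with its median reaction energy and the median of how far the bonds have come at its saddle points: this step's own class, 102 steps: -58.8 kcal/mol, 24%; 148 steps of the kind a transfer of two hydrogens from an amine borane to a carbonyl group: -16.1 kcal/mol, 38%; 144 steps of the kind a loss of carbon dioxide from a 1,3,4-oxathiazol-2-one to a nitrile sulfide: +8.4 kcal/mol, 62%. In 0 of every 100 steps of this step's class the bond that stands in O3-C6's place is further along at the saddle point than the one in C1-C7's, in 81 the other way round; in 19 the two are level or no call can be made; for this step no call can be made. In this step's class the bonds have come within 9 points of the class's median in eight of ten or more of the steps: so much to allow for on a next step of the class; less far the more downhill that next step is.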